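Here is our molecule on the board, a chlorinated quinazoline carrying an amide: `c1([cH:4][c:9]2c(nc([n:1][c:8]2-[c:3]2[cH:2]ccc[c:6]2[Cl:7])C(=O)N2CCCC2)cc1)Cl`. We walk in from the pyrrolidine ring, whose nitrogen is bonded to a carbonyl carbon. That carbonyl sits on the quinazoline carbon between the two ring nitrogens, and one of those nitrogens, N1, takes us to C8. From C8 a single bond runs to C3 of a phenyl ring, which carries Cl7 on C6 and H2 on C2. C3-C8 is the bond we watch. The motion is a rotation about the bond that joins two aromatic rings, through the plane. Of the four atoms beside the axis, C6 bears a chlorine, C2 bears a hydrogen, C9 belongs to a fused ring and N1 is bare.

A forecaster looked only at the drawing and the motion. The forecaster judged this passage the easier of the two planar routes, with the bulky Cl7 sliding past N1, which carried no hydrogen, while the small H2 faced the peri hydrogen H4. That contact looked like the clash of a phenyl group on the alpha position of naphthalene, and it was taken as the main penalty, even after the bonds splayed outward. The forecaster added a milder charge for chlorine meeting the nitrogen lone pair in a short, electrostatically repulsive approach, and allowed only a slight offset from regained conjugation, since the electron-poor heteroring had little to gain. The amide and the chlorine on the benzo ring were set aside as too remote to do more than tune the electrostatics. At the start, the forecaster reasoned, the peri hydrogen and the ortho chlorine together pushed the rings well out of plane, and the barrier came from adding the two penalties.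

Now we turn to the calculation. The origin of energies and geometries is OrbMol v2, a neural network potential. At the saddle point C6 faces N1 and C2 faces C9. A second flat form, C6 beside C9, was left out. At the transition state the angle between the two ring planes comes to 10°; it is about 80° in the form it leaves and about 75° in the form it reaches. On the twist at the start the forecaster said 60°, which is about 20° too narrow. At the saddle point the torsion C6-C3-C8-C9 comes to 168°. Where C6 passes N1, the nearest approach is Cl7···N1 at 2.78 Å. Where C2 passes C9, H2···H4 closes to 1.64 Å at the saddle. The potential approximates ωB97M-V/def2-TZVPD. C3-C8 comes to 1.50 Å at the transition state, against 1.49 Å in the form it leaves and 1.49 Å in the form it reaches. The angle C3-C8-N1 runs from 118° through 114° at the saddle point to 117°. The measure is gas-phase electronic energy, from the first minimum, where nothing else is named. On the board we now write a saddle point 17.1 kcal/mol above the start in electronic energy. The barrier comes from one starting conformer. On the barrier in electronic energy the forecaster named 11.0 kcal/mol, which is 6.1 kcal/mol too low. Adding thermal terms gives us a free energy barrier of 18.2 kcal/mol at 298 K (low modes treated after Grimme). We also note 15.9 kcal/mol in electronic energy for the reverse step. Counted from the start, the final form is 1.2 kcal/mol higher in electronic energy. In free energy at 298 K, end minus start is 1.3 kcal/mol.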